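Bonds to make and break in `C=[CH:1]/[CH:6]=[C:4](/N)[N:3](N)N>>N[C:4]#[CH:6].C=[CH:1][N:3](N)N`: N3-C1, C6-C1 and N3-C4. What changes in this step is this: a carbon-nitrogen bond forms, a carbon-carbon bond breaks, a carbon-nitrogen bond breaks and a carbon-carbon double bond becomes a triple bond; the class of this step holds steps that start from one molecule, taken from a public data set and computed anew, that share one pattern of such changes with it. The sorting looks at the changing bonds and at which of them share an atom, at nothing beyond in the molecule; the members hold up to 10 non-hydrogen atoms.

The reactant, `C=[CH:1]/[CH:6]=[C:4](/N)[N:3](N)N`, is an open-chain diene of four carbons. A methylene end is doubly bonded to C1, C1 is singly bonded to C6, and C6 is doubly bonded to C4, with one hydrogen each on C1 and C6. C4 carries an amino group and N3, and N3 carries two amino groups of its own. The reacting atoms are C4 and C6 of that double bond, plus C1 and N3, which share no bond in the reactant. N3-C1 forms, C6-C1 breaks, N3-C4 breaks, and C4-C6 rises to a triple bond. At the saddle point N3, C4, C6 and C1 make up a ring of four atoms. Two molecules come out of the one chain. `[CH:6]#[C:4]N` has the new triple bond, with C4 bearing C6 and the amino group, and C6 bearing C4 and one hydrogen. `C=[CH:1][N:3](N)N` has the new N3-C1 bond: C1 bears N3, the methylene end and its hydrogen, and N3 bears C1 and the two amino groups.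

The two barriers told here count from the minimum at the reactant end of the path; in this class one molecule passes through the saddle point; all at B3LYP-D3(BJ)/def2-SVP in the gas phase, the geometries and harmonic frequencies too. To the electronic barrier is added the change in zero-point energy, the energy that a molecule's vibrations keep even at absolute zero. For this step the calculation gives 86.8 kcal/mol in electronic energy and 85.0 kcal/mol with zero-point energy: its correction is -1.8 kcal/mol. 50 of this class's steps give a median correction of -2.8 kcal/mol; their middle four fifths span -3.8 kcal/mol to -2.2 kcal/mol; the step told here lies over that range. With 2.8 kcal/mol taken off, the electronic barrier met the barrier with zero-point energy within 1.0 kcal/mol in at least four of five counted steps; the same serves for a further step of the class. 86.8 kcal/mol less 2.8 kcal/mol leaves 84.0 kcal/mol; computed: 85.0 kcal/mol; the gap, 1.0 kcal/mol, lies inside the margin; the margin is the longer of that range's two sides from the median, so a step beyond the end nearer the median can still lie inside it.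

How often such an estimate holds was counted on some computed cases of the class; for further cases it may hold less often.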